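`CC(=O)O/[CH:1]=[CH:6]/[CH:9]=[CH2:4].C[C:5](c1ccco1)=[S:8]`

The bonds to be made are C4-C5 and C1-S8, in the step `CC(=O)O/[CH:1]=[CH:6]/[CH:9]=[CH2:4].C[C:5](c1ccco1)=[S:8]>>CC(=O)O[C@H:1]1[CH:6]=[CH:9][CH2:4][C@:5](C)(c2ccco2)[S:8]1`. C1 and C4 are the two ends of the diene chain: C1 carries the acetoxy group and C4 is a methylene end. C5 is the carbon of the thiocarbonyl group, bearing a methyl group and a furan ring, and S8 is its sulfur. C5-S8 drops to a single bond. C4-C9 drops to a single bond, C6-C1 drops to a single bond, and C9-C6 rises to a double bond. The product holds a six-membered ring of C1, C6, C9, C4, C5 and S8. The step drawn here, read from left to right, is a hetero-Diels-Alder reaction of a diene with a thiocarbonyl compound.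

The saddle point and the minima on both sides were optimised at B3LYP-D3(BJ)/def2-SVP in the gas phase, and every other level is a single point on those geometries. At this saddle point the reacting atoms form a ring of six atoms, and its shape is exo. How high is the barrier at each level, and how far does each number lie from the one at the level of optimisation? What reaction energy does each level give?

For what comes next, unless the sentence names something else, read every energy as electronic energy at B3LYP-D3(BJ)/def2-SVP in the gas phase and every barrier as measured from the separated molecules. The optimisation itself yields a 7.5 kcal/mol barrier at B3LYP-D3(BJ)/def2-SVP in the gas phase, in electronic energy, above the separated molecules. Single points with a change of basis set alone come next. One of them returns an 8.7 kcal/mol barrier at B3LYP-D3(BJ)/6-31G(d)//B3LYP-D3(BJ)/def2-SVP in the gas phase, in electronic energy, above the separated molecules. The other returns an 11.6 kcal/mol barrier at B3LYP-D3(BJ)/def2-TZVP//B3LYP-D3(BJ)/def2-SVP in the gas phase, in electronic energy, above the separated molecules. A second functional then enters, with two basis sets. Its first single point returns a 10.4 kcal/mol barrier at M06-2X/6-31G(d)//B3LYP-D3(BJ)/def2-SVP in the gas phase, in electronic energy, above the separated molecules. Its partner returns a 10.7 kcal/mol barrier at M06-2X/6-311+G(d,p)//B3LYP-D3(BJ)/def2-SVP in the gas phase, in electronic energy, above the separated molecules. A third functional closes the series, with a 13.1 kcal/mol barrier at ωB97M-V/def2-TZVP//B3LYP-D3(BJ)/def2-SVP in the gas phase, in electronic energy, above the separated molecules.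

Now the reaction energies, in the same sequence. The optimisation yields a -28.4 kcal/mol reaction energy at B3LYP-D3(BJ)/def2-SVP in the gas phase, in electronic energy, between the separate, relaxed molecules of the two sides. The change of basis set brings a -27.2 kcal/mol reaction energy at B3LYP-D3(BJ)/6-31G(d)//B3LYP-D3(BJ)/def2-SVP in the gas phase, in electronic energy, between the separate, relaxed molecules of the two sides. Its counterpart brings a -23.1 kcal/mol reaction energy at B3LYP-D3(BJ)/def2-TZVP//B3LYP-D3(BJ)/def2-SVP in the gas phase, in electronic energy, between the separate, relaxed molecules of the two sides. For the second functional the calculation has a -34.4 kcal/mol reaction energy at M06-2X/6-31G(d)//B3LYP-D3(BJ)/def2-SVP in the gas phase, in electronic energy, between the separate, relaxed molecules of the two sides. Its partner single point has a -32.8 kcal/mol reaction energy at M06-2X/6-311+G(d,p)//B3LYP-D3(BJ)/def2-SVP in the gas phase, in electronic energy, between the separate, relaxed molecules of the two sides. The third functional comes to a -34.6 kcal/mol reaction energy at ωB97M-V/def2-TZVP//B3LYP-D3(BJ)/def2-SVP in the gas phase, in electronic energy, between the separate, relaxed molecules of the two sides.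

The shifts of the barrier remain, taken against the level of optimisation. For the first change of basis set, going from B3LYP-D3(BJ)/def2-SVP to B3LYP-D3(BJ)/6-31G(d)//B3LYP-D3(BJ)/def2-SVP, in electronic energy in the gas phase, raises the barrier, counted from the separated molecules, by 1.2 kcal/mol. For the second, going from B3LYP-D3(BJ)/def2-SVP to B3LYP-D3(BJ)/def2-TZVP//B3LYP-D3(BJ)/def2-SVP, in electronic energy in the gas phase, raises the barrier, counted from the separated molecules, by 4.1 kcal/mol. With the second functional, going from B3LYP-D3(BJ)/def2-SVP to M06-2X/6-31G(d)//B3LYP-D3(BJ)/def2-SVP, in electronic energy in the gas phase, raises the barrier, counted from the separated molecules, by 2.9 kcal/mol. For its partner single point, going from B3LYP-D3(BJ)/def2-SVP to M06-2X/6-311+G(d,p)//B3LYP-D3(BJ)/def2-SVP, in electronic energy in the gas phase, raises the barrier, counted from the separated molecules, by 3.2 kcal/mol. With the third functional, going from B3LYP-D3(BJ)/def2-SVP to ωB97M-V/def2-TZVP//B3LYP-D3(BJ)/def2-SVP, in electronic energy in the gas phase, raises the barrier, counted from the separated molecules, by 5.6 kcal/mol.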